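Two bonds have to be made in `Brc1ccc([C:1]#[N+:2][CH2-:3])cc1.C1CC[C:5](=[O:8])C1>>Brc1ccc([C:1]2=[N:2][CH2:3][O:8][C:5]23CCCC3)cc1`, C1-C5 and C3-O8, and none has to be broken. The step drawn here, read from left to right, is a 1,3-dipolar cycloaddition of a nitrile ylide to a carbonyl group. The left side begins with the nitrile ylide. C1 carries a para-bromophenyl ring and is triply bonded to N2, and N2 bears the formal positive charge. N2 is singly bonded to C3, a methylene end with two hydrogens and the formal negative charge. The partner on the left is cyclopentanone. Its carbonyl carbon is C5, which is double-bonded to O8 and joined to two ring methylene carbons. The right side is one molecule with no formal charges. It holds a new five-membered ring with one nitrogen and one oxygen in it. Starting at C1, that ring runs through N2, C3, O8 and C5, and C5 closes back onto C1. C1-C5 is a new bond between the carbon that bears the aryl ring and the former carbonyl carbon. C3-O8 is a new bond between the methylene end and the carbonyl oxygen. C5-O8 drops to a single bond, and O8 is now an ether oxygen. C1 is now doubly bonded to N2 and still carries the aryl ring. C5 has four neighbours on the right side: O8, C1 and the two ring methylene carbons. It is the spiro atom shared by the new ring and the cyclopentane ring. The geometries come from B3LYP-D3(BJ)/def2-SVP and stay the same at both levels; electronic energies in the gas phase are used throughout; each reaction energy is taken between the separate, relaxed molecules of the two sides. From B3LYP-D3(BJ)/def2-SVP to ωB97M-V/def2-TZVP this step's reaction energy goes from -52.0 kcal/mol to -57.8 kcal/mol, a shift of -5.8 kcal/mol. Over 66 counted steps of this class, the median shift is -5.9 kcal/mol and eight of ten fall between -6.5 kcal/mol and -4.6 kcal/mol; this step is not among those counted; it lies inside that span. On a further step of the class, the class's rule gives that step's reaction energy at ωB97M-V/def2-TZVP as the one at B3LYP-D3(BJ)/def2-SVP less 5.9 kcal/mol, usually to within 1.3 kcal/mol, that span's farthest reach from its median; the margin tells how well the one level can stand in for the other in this class, not how accurate either is. For this step the rule yields -52.0 kcal/mol less 5.9 kcal/mol, that is -57.9 kcal/mol, against -57.8 kcal/mol at ωB97M-V/def2-TZVP; the two values lie 0.1 kcal/mol apart, inside the margin; the rule aside, 5.8 kcal/mol separates the value at B3LYP-D3(BJ)/def2-SVP from the value at ωB97M-V/def2-TZVP.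

How often such an estimate holds was counted on some computed cases of the class; for further cases it may hold less often.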